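`[H]/[N:1]=[C:8](\C)[C:2]1(N)C[CH:4]1C.[H][H]`

Let us take the bonds one at a time, and you keep the labels in view. C4-Ha forms and N1-Hb forms; Hb-Ha breaks and C4-C2 breaks. That makes two bonds made and two bonds lost in the same step.

Where do these atoms sit? Look at `[H]/[N:1]=[C:8](\C)[C:2]1(N)C[CH:4]1C`. C2 and C4 are neighbours in a three-membered carbon ring, C2 carries an amino group and is joined to C8, and C8 is doubly bonded to N1. The other reactant is `[H][H]`, which supplies Hb and Ha. In the product `C/[C:8]([NH2:1])=[C:2](/N)C[CH2:4]C` the small ring is open, C8-N1 drops to a single bond, and C2-C8 rises to a double bond.

What does the transition state look like? Its reacting atoms, N1, C8, C2, C4, Ha and Hb, form a ring of six atoms.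

Now you need an energy, and an energy always comes with a convention. Here the level is B3LYP-D3(BJ)/def2-SVP in the gas phase and the energies are given in electronic energy, unless something else is named; a barrier is counted from the separated molecules. How high is the barrier at the level that gave the geometries? The optimised structures yield a barrier in electronic energy above the separated molecules at B3LYP-D3(BJ)/def2-SVP in the gas phase that comes to 44.3 kcal/mol.

What do the other two levels say for the same structures? Start with the level whose name stands closest to the geometry's own, for which the calculation finds a barrier in electronic energy above the separated molecules at B3LYP/def2-SVP//B3LYP-D3(BJ)/def2-SVP in the gas phase that comes to 49.3 kcal/mol. As for the shift, set against B3LYP-D3(BJ)/def2-SVP, B3LYP/def2-SVP//B3LYP-D3(BJ)/def2-SVP raises the barrier, counted from the separated molecules, by 4.9 kcal/mol, both in electronic energy in the gas phase.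

Which level is left? At the remaining one the computed result is a barrier in electronic energy above the separated molecules at ωB97M-V/def2-TZVP//B3LYP-D3(BJ)/def2-SVP in the gas phase that comes to 57.6 kcal/mol. And the shift here? Set against B3LYP-D3(BJ)/def2-SVP, ωB97M-V/def2-TZVP//B3LYP-D3(BJ)/def2-SVP raises the barrier, counted from the separated molecules, by 13.3 kcal/mol, both in electronic energy in the gas phase.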